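`CC(=O)N/[C:3](=[CH:6]\CCC[CH:2]=[CH2:9])[CH:1]=[CH2:7]`

The acetamido group sits on C3, which is double-bonded to C6 and single-bonded to C1, and C1 carries a double bond to the methylene end C7. C6 bears a chain of three methylene groups ending at C2, and C2 is double-bonded to the methylene end C9. The reaction as drawn is `CC(=O)N/[C:3](=[CH:6]\CCC[CH:2]=[CH2:9])[CH:1]=[CH2:7]>>CC(=O)N[C:3]1=[CH:1][CH2:7][CH2:9][C@@H:2]2CCC[C@H:6]21`. As drawn, from left to right, this step is an intramolecular Diels-Alder reaction. Two bonds form, C6-C2 and C7-C9. C3-C1 rises to a double bond, while C6-C3, C1-C7 and C2-C9 each drop to a single bond. The drawn product holds a six-membered ring fused to a five-membered ring.

From these structures the forecaster reasoned that the acetamido nitrogen would feed electron density into the diene unit, chiefly at C6. The alkene at C2 and C9 was expected to stay unactivated for want of an acceptor, and that should keep the reaction to a single concerted stage with no intermediate. The forecaster judged that the unactivated alkene would make for a high barrier, while the nitrogen and the tether would soften it. The forecaster reasoned that the short tether would pull C2 toward C6 and that C6 would be the most nucleophilic diene carbon, so C6-C2 should change before C7-C9. The forecaster thought that the energy gained in forming the rings would be balanced by loss of the conjugation between nitrogen and diene, so the transition state should be central.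

The ring fusion at the saddle point of this path is trans. In what follows, energies are given in electronic energy at B3LYP-D3(BJ)/def2-SVP in the gas phase, unless something else is named, and a barrier is counted from the minimum at the reactant end of the path. Likewise, the bond orders are of Wiberg's kind, in the IAO basis. Where along the path does the transition state lie? The transition state comes at 47% of the stretch of the path in which the bonds change. The blind forecast that the transition state would be central does not hold: judged by how far the bond changes have come, the transition state is early. The climb to that saddle point comes out as a barrier in electronic energy above the minimum at the reactant end of the path at B3LYP-D3(BJ)/def2-SVP in the gas phase that comes to 21.3 kcal/mol, beside a barrier in electronic energy above the minimum at the reactant end of the path at ωB97M-V/def2-TZVP//B3LYP-D3(BJ)/def2-SVP in the gas phase that comes to 26.5 kcal/mol. On the height of the climb, the blind forecast of 24.0 kcal/mol for the barrier in electronic energy above the minimum at the reactant end of the path at B3LYP-D3(BJ)/def2-SVP in the gas phase was 2.7 kcal/mol too high. As for the course of the path, the blind forecast that the path would run in one stage holds: along the path the bonds change in one stage. What of the sequence at C6-C2 and C7-C9? The forecast that C6-C2 would change before C7-C9 along the path does not hold: along the path C7-C9 and C6-C2 change together. In the calculation, C6-C2 is half changed at 56% of the stretch of the path in which the bonds change, and C7-C9 is half changed at 55% of that stretch.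

For C6-C2 and C7-C9 just past the saddle point, at 51% of the stretch of the path in which the bonds change the electronic energy at B3LYP-D3(BJ)/def2-SVP in the gas phase is 21.1 kcal/mol above the minimum at the reactant end of the path, with C6-C2 at 2.18 Å (bond order 0.39), C7-C9 at 2.23 Å (0.42). Then, for the same C6-C2 and C7-C9, at 98% of that stretch the energy is -21.1 kcal/mol, with C6-C2 at 1.67 Å (bond order 0.91), C7-C9 at 1.67 Å (0.96). The point at 98% of that stretch is not the path's end: its energy stands 15.4 kcal/mol above the minimum at the product end of the path. The calculation gives a reaction energy in electronic energy between the minima at the two ends of the path at B3LYP-D3(BJ)/def2-SVP in the gas phase that comes to -36.5 kcal/mol.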